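In `[H]/N=[C:3](\[NH2:8])[CH2:4][C:7](C)=O>>N=[C:3]=[CH2:4].C[C:7](=O)[NH2:8]`, the methylene carbon C4 of the reactant stands between two carbons: C3, which bears the amino nitrogen N8 and a doubly bonded imine nitrogen with its hydrogen, and C7, the carbonyl carbon of a ketone, which bears a methyl group. The steps of one class all share one pattern of changing bonds between the same elements; in this step a carbon-nitrogen bond forms, a carbon-carbon bond breaks, a carbon-nitrogen bond breaks and a carbon-carbon single bond becomes a double bond; the members are steps that start from one molecule, taken from two public data sets and computed anew. The class takes in which changing bonds share an atom and leaves out all else in a structure; in size the members go up to 10 non-hydrogen atoms. The reactant is an amidine with an acetyl group on its methylene carbon, and as drawn N8 and C7 are linked only through C3 and C4. The C7-N8 bond forms between the amino nitrogen and the carbonyl carbon. The C4-C7 bond breaks, which detaches the acetyl group from the methylene carbon, and the C3-N8 bond breaks, which takes the amino nitrogen from the amidine carbon. C4-C3 rises to a double bond. At the saddle point the reacting atoms C3, C4, C7 and N8 form a ring of four atoms. One molecule gives two: the ketenimine `[CH2:4]=[C:3]=N`, in which C3 carries double bonds to C4 and to the imine nitrogen, and acetamide `C[C:7]([NH2:8])=O`, in which C7 bears N8 through the new bond beside its methyl group and carbonyl oxygen. Gas phase, electronic energies, barriers from the minimum at the reactant end of the path; the geometries come from B3LYP-D3(BJ)/def2-SVP. At B3LYP/def2-SVP this step's barrier is 66.8 kcal/mol, at B3LYP-D3(BJ)/def2-SVP 65.0 kcal/mol: a move by -1.8 kcal/mol. Of its class 419 steps are computed alike: for them that move has a median of -0.5 kcal/mol, and eight of ten lie between -1.5 kcal/mol and +0.1 kcal/mol: this step lies under the lower end of that span. In the median the class hardly moves, by -0.5 kcal/mol: what matters is the allowance; take the barrier at B3LYP/def2-SVP of a next step computed alike and add the median of its class; the barrier at B3LYP-D3(BJ)/def2-SVP should lie within 1.0 kcal/mol of that: the sum lay that near in eight of ten or more of the steps counted. Two distances for this step: 1.8 kcal/mol between its barriers at B3LYP/def2-SVP and at B3LYP-D3(BJ)/def2-SVP as they stand, 1.3 kcal/mol once the median is added (66.3 kcal/mol): the latter is outside the allowance. This step is itself among the 419 steps counted.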